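Bonds to make and break, read off the atom labels: `C[C:5](=[CH2:7])[CH-:1][N+:3]#[C:4]c1ccccc1Cl>>C[C:5]1=[CH:1][N:3]=[C:4](c2ccccc2Cl)[CH2:7]1`.

The step drawn here, read from left to right, is a 1,5-electrocyclisation of a C-vinyl nitrile ylide.

C4-C7 is the one new bond. Nothing has to break outright. C5-C7 drops to a single bond, C1-C5 rises to a double bond, and C4-N3 is triple in the reactant and double in the product.

The reactant is an open chain. Its methylene end is C7, a carbon with two hydrogens, double-bonded to C5. C5 carries a methyl group and is singly bonded to C1, a carbon with one hydrogen and the formal negative charge. C1 is bonded to N3, which has the formal positive charge. C4, at the far end of the chain from C7, has no hydrogen and carries a phenyl ring with a chlorine ortho to the point of attachment.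

The product has no formal charges. It is a five-membered ring of four carbons and one nitrogen, with one carbon-carbon double bond and one carbon-nitrogen double bond, and it is a cyclic imine. C7 is now a ring methylene lying between C4 and C5. C4 has gained C7 as a neighbour and is bonded to three atoms: N3, C7 and the ipso carbon of the chlorophenyl ring.

By reaction energy is meant the difference between the reactant and the product, each at its lowest located minimum; one set of geometries, optimised at B3LYP-D3(BJ)/def2-SVP, serves both levels; all energies are electronic energies in the gas phase.

For this step the calculation gives a reaction energy of -46.0 kcal/mol at M06-2X/def2-TZVP and of -50.1 kcal/mol at ωB97M-V/def2-TZVP; the shift is -4.1 kcal/mol.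

Within the class, over 99 counted steps, the median shift is -3.9 kcal/mol, with eight of ten between -4.2 kcal/mol and -3.2 kcal/mol; among those counted, this step lies inside that span.

With a further step of this class in hand, the estimate of the reaction energy at ωB97M-V/def2-TZVP is the value at M06-2X/def2-TZVP less 3.9 kcal/mol, usually to within 0.7 kcal/mol (how far the span above reaches from its median); that margin is on the change of level alone.

Applied to this step, the rule turns -46.0 kcal/mol into -49.9 kcal/mol (less 3.9 kcal/mol); the calculation at ωB97M-V/def2-TZVP has -50.1 kcal/mol; the difference, 0.2 kcal/mol, is inside the margin.

How often such an estimate holds was counted on some computed cases of the class; for further cases it may hold less often.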